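Start with what you can read off this drawing, the groups on and next to the reacting atoms: `CC(=O)[C:6]#[N+:4][O-:1].C[C:2](c1ncco1)=[S:8]>>CC(=O)[C:6]1=[N:4][O:1][C@:2](C)(c2ncco2)[S:8]1`. As drawn, from left to right, this step is a 1,3-dipolar cycloaddition of a nitrile oxide to a thiocarbonyl group. What sits at C6 of the nitrile oxide `CC(=O)[C:6]#[N+:4][O-:1]`? An acetyl group, whose carbonyl carbon is bonded straight to C6. At the other end of that molecule stands O1, which bears the negative formal charge, and the positive formal charge lies on N4, between C6 and O1. And what do you find on the thiocarbonyl compound `C[C:2](=[S:8])c1ncco1`? An oxazole ring, bonded to C2 through the ring carbon that lies between the ring's nitrogen and its oxygen. C2 also bears a methyl group, and S8 is the thiocarbonyl sulfur. Now look at the right-hand side. The product `CC(=O)[C:6]1=[N:4][O:1][C@:2](C)(c2ncco2)[S:8]1` is a single molecule with a new ring of five atoms, and it carries no formal charges. Going round that ring, you meet C6, N4, O1, C2 and S8. Which bonds are new? Two bonds form, C6-S8 and O1-C2. Which are gone? No bond breaks outright as drawn: S8-C2 drops to a single bond, and C6-N4 is a triple bond on the left and a double bond on the right. C2 is a stereocentre in the product, drawn as one configuration. The class is one in which two molecules become one; geometries, harmonic frequencies and energies are all computed at B3LYP-D3(BJ)/def2-SVP in the gas phase; the two reaction energies told here are taken between the separate, relaxed molecules of the two sides, as the product side's energy less the reactant side's. In electronic energy the reaction energy is -38.1 kcal/mol, with zero-point energy -35.5 kcal/mol: this step's correction comes to +2.6 kcal/mol. The correction is a change in zero-point energy, the energy that every vibration keeps even at absolute zero: where two molecules join, part of their translation and rotation turns into new vibrations, which add to the product side's zero-point energy. Class aside, over 22,029 computed steps in which two molecules become one, none larger than 28 non-hydrogen atoms, the middle one of the corrections is +4.5 kcal/mol; four in five stay between +3.4 kcal/mol and +5.6 kcal/mol; for a step whose class is not counted, that gives: electronic reaction energy plus 4.5 kcal/mol, margin 1.1 kcal/mol. That count is mostly of cycloadditions, though, and a whole class of any kind can lie outside its margin. +3.1 kcal/mol is the median correction of 71 counted steps of this one class; four in five of them lie from +2.5 kcal/mol to +4.1 kcal/mol; this step's own correction lies inside that range. The finer rule puts the reaction energy with zero-point energy of a further step of the class at its electronic reaction energy plus 3.1 kcal/mol, margin 1.0 kcal/mol (how far that range reaches from its median); it is the correction's spread that the margin measures: how accurate the reaction energy is at this level is another matter. Here the rule by the count of molecules yields -33.6 kcal/mol and the calculation -35.5 kcal/mol: a gap of 1.9 kcal/mol, outside that rule's margin of 1.1 kcal/mol. With the class known, -38.1 kcal/mol plus 3.1 kcal/mol comes to -35.0 kcal/mol, which leaves 0.5 kcal/mol to the computed -35.5 kcal/mol, inside the class's margin of 1.0 kcal/mol; on this step the class's rule is the closer of the two. On the same geometries the more reliable ωB97M-V/def2-TZVP gives this step an electronic reaction energy of -47.5 kcal/mol.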